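A: The structures come first: `COC(=O)[C@@:2]12C[C@@H]([N+](=O)[O-])[C@@H:1]([CH:6]=[CH:5]1)[O:3][C:9]2=O>>COC(=O)[C:2]1=[CH:5][CH:6]=[CH:1][C@H]([N+](=O)[O-])C1.O=[C:9]=[O:3]`. The forecaster thought at once of a concerted fragmentation, with carbon dioxide extruded from a bridged bicyclic lactone.

B: The step drawn here, read from left to right, is a retro-Diels-Alder loss of carbon dioxide from the bicyclic adduct of a 2-pyrone and an alkene. Read me the atoms.

A: C2 is the quaternary bridgehead. It carries the ester group and is bonded to the carbonyl carbon C9. C1 is the other bridgehead, with one hydrogen, and it is bonded to the ring oxygen O3. The bridgeheads are linked three ways: through O3-C9, through the double bond C5=C6, and through a methylene group and the carbon that bears the nitro group.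

B: What has to change on the way to the products?

A: Two bonds break, C2-C9 and C1-O3. C2-C5 and C6-C1 rise to double bonds, C5-C6 drops to a single bond, and O3-C9 rises to a double bond. The product keeps a six-membered ring, with two double bonds in it and the ester group and the nitro group on it.

B: Did the forecaster treat the two breaking bonds alike?

A: The forecaster reasoned that they differ. It argued that breaking C2-C9 would build radical or anionic character on C2, and that the ester group should stabilize this by conjugation. The forecaster expected C2-C9 to be the more advanced of the two at the transition state, and it expected C1-O3 to be stretched less.

B: And the look of the saddle point as a whole?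

A: The forecaster pictured both bonds partly broken and the delocalization of the product partly developed. It concluded that the transition state should be central.

B: What about the height of the barrier?

A: The forecaster expected conjugative assistance from the ester group to ease the extrusion, and it guessed a figure for the barrier from that.

B: Now the calculation. Is there one saddle point between the two ends?

A: The optimised structure has a single imaginary frequency of 558i cm-1, and the path has a single stage.

B: Begin with the carbon-carbon bond. How long is it?

A: The calculation has C2-C9 measuring 1.54 Å at the reactant end of the path and C2-C9 measuring 1.84 Å at the transition state. The forecast of 2.25 Å for C2-C9 is 0.41 Å longer than the calculated value.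

B: And the carbon-oxygen bond?

A: The same two points of the path give C1-O3 measuring 1.45 Å at the reactant end of the path and C1-O3 measuring 2.10 Å at the transition state. For this bond, the forecast of 2.05 Å for C1-O3 is 0.05 Å shorter than the calculated value and counts as a hit.

B: Lengths are one measure. What do the bond orders say?

A: For this part, by bond order is meant the Wiberg bond order in the IAO basis, by charge the IAO charge, at B3LYP-D3(BJ)/def2-SVP. Of the breaking pair, the bond order of C1-O3 at the transition state, 0.30, is smaller than that of C2-C9, 0.54. Within the ring, the saddle point carries a C2-C5 bond order of 1.24 at the transition state, a C6-C1 bond order of 1.40 and a C5-C6 bond order of 1.48. On the departing fragment there is an O3-C9 bond order of 1.50.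

B: How far along is that, counted from end to end of the path?

A: C2-C9 has made 40% of its change in bond order, and C1-O3 has made 66% of its change in bond order. The forecast that C2-C9 would be the more advanced of the two does not hold. On average the two breaking bonds stand at 53% of their change in bond order, and the calculation adds a synchronicity of 0.75 at the transition state.

B: Where, then, does the saddle point stand?

A: The blind forecast that the transition state would be central holds: the saddle point is central. At the transition state, C1-O3 is further along than C2-C9. As for the motion itself, C2-C9 makes up 68% of the stretching of the two breaking bonds in the imaginary mode.

B: Now the energies. On what footing do they stand?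

A: What follows is electronic energy at ωB97M-V/def2-TZVP on geometries from B3LYP-D3(BJ)/def2-SVP in the gas phase wherever nothing else is named, with each barrier counted from the minimum at the reactant end of the path. The step as a whole comes out with a -11.3 kcal/mol reaction energy in electronic energy between the minima at the two ends of the path at ωB97M-V/def2-TZVP//B3LYP-D3(BJ)/def2-SVP in the gas phase.

B: Does the medium move the barrier?

A: Going from the gas phase to a conductor-like polarizable continuum model of acetonitrile at B3LYP-D3(BJ)/def2-SVP, in electronic energy, lowers the barrier, counted from the reactant at its lowest located minimum, by 1.4 kcal/mol. Going from the gas phase to a conductor-like polarizable continuum model of toluene at B3LYP-D3(BJ)/def2-SVP, in electronic energy, moves the barrier, counted from the reactant at its lowest located minimum, by 0.7 kcal/mol, which counts as about the same.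

B: And the barrier itself, across the levels?

A: With the saddle point and the minima on both sides kept as optimised at B3LYP-D3(BJ)/def2-SVP, the barrier in electronic energy above the minimum at the reactant end of the path in the gas phase comes to 29.5 kcal/mol at B3LYP-D3(BJ)/def2-SVP, 27.4 kcal/mol at B3LYP-D3(BJ)/def2-TZVP, 36.9 kcal/mol at M06-2X/6-311+G(d,p), 38.9 kcal/mol at M06-2X/6-31G(d) and 37.0 kcal/mol at ωB97M-V/def2-TZVP. The blind forecast of 31.0 kcal/mol for the barrier in electronic energy above the minimum at the reactant end of the path at ωB97M-V/def2-TZVP//B3LYP-D3(BJ)/def2-SVP in the gas phase lies 6.0 kcal/mol under the calculated value.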